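How high is the barrier to turning this molecule about its central bond? Begin with the drawing. `[CH3:9][c:2]1nc2sc[cH:5][n:8]2[c:6]1-[c:4]1[c:3](n2c([n:7]1)sc(C)c2)/[CH:1]=C1/c2ccc(Cl)cc2NC1=O` Two fused ring systems meet at the central bond, each an imidazole ring sharing an edge with a thiazole ring. OrbMol v2 (a neural network potential) gave coordinates and energies. The bond C4-C6 joins the imidazole rings of the two systems, and it is the part that moves. The step is a turn about the bond linking two aromatic rings, through the plane. Now look at what flanks that bond. Of the four atoms beside the axis, C2 bears a methyl group, N8 belongs to a fused ring, C3 bears an alkene or imine carbon and N7 is bare. The alkene carbon on C3 carries H1 and leads on to a chlorinated oxindole, a benzene ring fused to a lactam ring. H5 sits on the thiazole ring beside N8, and H9 belongs to the group on C2. The drawing leaves three questions open. How far must the rings turn as they pass each other, which atoms meet on the way, and how much does the frame around the axis give? Take the passage first. In the flat form C3 lines up with N8, and N7 with C2. A second flat form, C3 beside C2, was left out. The twist of one ring against the other moves from about 40° through 17° at the top to about 55°. At the top the dihedral angle C3-C4-C6-C2 comes to 159°. Then come the contacts. On the edge where C3 faces N8, the closest contact at the top is H1···H5 at 1.81 Å. Where N7 passes C2, the nearest approach is N7···H9 at 2.63 Å. The frame answers the last question. C4-C6 moves from 1.45 Å at the outset to 1.46 Å at the top and to 1.46 Å at the finish. The angle C3-C4-C6 is 126° at the outset, 133° at the top and 127° at the finish. Values are gas-phase electronic energy, counted from the first minimum, unless noted. The turn costs a barrier of 8.8 kcal/mol in electronic energy, alongside a free energy barrier of 10.1 kcal/mol at 298 K (Grimme's treatment of low modes). The path started from a single initial conformer. The second minimum sits 2.1 kcal/mol above the first in electronic energy. In free energy at 298 K the end lies at 2.3 kcal/mol against the start. Starting over from the far side takes a barrier of 6.7 kcal/mol in electronic energy for the way back. The potential aims to copy ωB97M-V in def2-TZVPD.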